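In `COC(=O)[C@@H:7]([CH3:4])[O:8][C:9](SC)=[S:5]>>COC(=O)[CH:7]=[CH2:4].CS[C:9](=[O:8])[SH:5]` the bond to be made is H4-S5, and the bonds to be broken are H4-C4 and C7-O8. As drawn, from left to right, this step is a Chugaev elimination. The reactant is the methyl ester of a propanoic acid whose C7 carries the oxygen O8; O8 is joined to the thiocarbonyl carbon C9, and C9 holds the doubly bonded sulfur S5 and a methylthio group. Besides O8, the stereocentre C7 bears one hydrogen, the ester group and the methyl carbon C4, and C4 holds H4 and two further hydrogens. The product side holds two molecules. One is methyl acrylate, with the ester group on C7 and a methylene end at C4, and in it C4-C7 rises to a double bond. The other is a methyl ester of dithiocarbonic acid, in which C9 carries the methylthio group, O8 and S5. O8-C9 rises to a double bond and C9-S5 drops to a single bond. H4 passes from C4 to S5, which ends as the sulfur of a thiol group. The geometries come from B3LYP-D3(BJ)/def2-SVP and stay the same at both levels; the energies are electronic, in the gas phase; reaction energies are differences between the separate, relaxed molecules of the two sides. This step's reaction energy is 13.6 kcal/mol at B3LYP-D3(BJ)/def2-SVP and 12.0 kcal/mol at ωB97M-V/def2-TZVP: the reaction energy shifts by -1.6 kcal/mol. For this class (148 counted steps), shifts run from -3.2 kcal/mol to -0.7 kcal/mol in eight cases of ten, with a median of -2.2 kcal/mol; this step, one of those counted, lies inside that span. For a further step in this class, the reaction energy at ωB97M-V/def2-TZVP is estimated as the one at B3LYP-D3(BJ)/def2-SVP less 2.2 kcal/mol, usually to within 1.5 kcal/mol (how far the span above reaches from its median); such a margin covers the move from one level to the other and says nothing of the error left at the second. For this step the rule yields 13.6 kcal/mol less 2.2 kcal/mol, that is 11.4 kcal/mol; the value computed at ωB97M-V/def2-TZVP is 12.0 kcal/mol; the difference, 0.6 kcal/mol, is inside the margin.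

How often such an estimate holds was counted on some computed cases of the class; for further cases it may hold less often.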